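`COC(=O)C[C:9]1=[C:2](c2ccccc2)[O:8][C:7](=[O:6])[C:5]1=[O:1]>>COC(=O)C[C:9]([C:2](c1ccccc1)=[O:8])=[C:5]=[O:1].[C-:7]#[O+:6]`

`c1ccc([C:2]2=[C:9](C3CCC3)[C:5](=[O:1])[C:7](=[O:6])[O:8]2)cc1>>[O+:6]#[C-:7].c1ccc([C:2](=[O:8])[C:9](C2CCC2)=[C:5]=[O:1])cc1`

The two reactions drawn here belong to one class: read from left to right, each is a loss of carbon monoxide from a furan-2,3-dione to an alpha-oxoketene.

The single change between the two structures is the group on C9: the (methoxycarbonyl)methyl member carries a methylene bearing a methyl ester there, and the cyclobutyl member carries a cyclobutane ring, joined through one of its ring carbons. Everything else is the same in both. Each starting molecule is a five-membered ring of one oxygen and four carbons, with a phenyl group attached. Going round the ring in both members, C2 carries the phenyl group and is double-bonded to C9; C9 is bonded to the ketone carbon C5, which bears O1; C5 is bonded to the carbonyl carbon C7, which bears O6; and O8 links C7 back to C2.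

Two bonds break in both members, O8-C7 and C7-C5, and none forms. C7 comes away with O6 as carbon monoxide, and the ring is open in what stays behind. O8-C2 rises to a double bond, C9-C2 drops to a single bond, C5-C9 rises to a double bond, and C7-O6 rises to a triple bond. C9 stands in neither bond that breaks; it is next to C5, an atom of the breaking C7-C5 bond, and the changed group stays on C9. The products in each member are carbon monoxide and a ring-opened alpha-oxoketene, in which C9 bears the changed group, the benzoyl unit of C2 and O8, and the ketene unit of C5 and O1.

Both members' barriers are counted from the reactant at its lowest located minimum; every barrier below is an electronic energy in the gas phase; the energies at both levels rest on the geometries optimised at B3LYP-D3(BJ)/def2-SVP; which barrier is the lower is said only for gaps over 1.0 kcal/mol.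

At B3LYP-D3(BJ)/def2-SVP, the (methoxycarbonyl)methyl member has a barrier of 35.4 kcal/mol and the cyclobutyl member one of 34.2 kcal/mol: the two lie 1.2 kcal/mol apart, and the cyclobutyl member has the lower barrier.

The barriers at ωB97M-V/def2-TZVP are 32.8 kcal/mol for the (methoxycarbonyl)methyl member and 32.2 kcal/mol for the cyclobutyl member: the two lie 0.6 kcal/mol apart, too close to call.

The change from B3LYP-D3(BJ)/def2-SVP to ωB97M-V/def2-TZVP moves the (methoxycarbonyl)methyl member's barrier by -2.6 kcal/mol and the cyclobutyl member's by -2.0 kcal/mol; with its sign, as the cyclobutyl member's barrier less the (methoxycarbonyl)methyl member's, the gap reads -1.2 kcal/mol and then -0.6 kcal/mol: a move of 0.6 kcal/mol.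

Taking the counted pairs of the class together, 345 pairs of 238 reactions, the sizes of the moves have these medians: 0.7 kcal/mol for a barrier, 0.5 kcal/mol for a gap; for eight of ten gaps the move is 1.9 kcal/mol or less; among the 196 pairs with a called gap at B3LYP-D3(BJ)/def2-SVP the order is the same at ωB97M-V/def2-TZVP for 171, the other way round for 2 and too close to call for 23; this pair is among those counted.

As for a further pair of this class, the gap at B3LYP-D3(BJ)/def2-SVP stands for the gap at ωB97M-V/def2-TZVP, give or take 1.9 kcal/mol in eight cases of ten; a barrier by itself moves by 0.7 kcal/mol in the median, more than a gap (0.5 kcal/mol) but less than twice as far; these numbers are on the change of level alone, not on how true either level is.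

For this pair the gap's move is 0.6 kcal/mol: within the 1.9 kcal/mol that covers eight cases of ten; the pair's order, called at B3LYP-D3(BJ)/def2-SVP, comes too close to call at ωB97M-V/def2-TZVP.

How often such an estimate holds was counted on some computed cases of the class; for further cases it may hold less often.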